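`[N:2]1([C:6]([C@@H:7]2[CH2:1]CCO2)=[O:4])[CH2:3]c2sc(C#Cc3ccccc3)nc2C[CH2:5]1`

I begin with the groups beside the moving bond. The nitrogen N2 carries the ring methylenes C3 and C5, and the carbonyl carbon C6 carries O4 and C7. Here is the whole molecule: `[N:2]1([C:6]([C@@H:7]2[CH2:1]CCO2)=[O:4])[CH2:3]c2sc(C#Cc3ccccc3)nc2C[CH2:5]1`. C3 is bonded to a thiazole carbon and C5 to a further methylene, and together they complete a saturated ring fused to the thiazole. A phenylethynyl group sits on the thiazole, away from the amide. C7 belongs to a tetrahydrofuran ring, bears the ring oxygen, and has C1 as its ring methylene. What happens here is a turn about the bond from carbon to nitrogen in a tertiary amide. No bond forms or breaks, and the start and end are drawn alike.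

I take C3 and C5 as markers, and C1 as my marker for the neighbouring bond. Which methylene faces O4 at each end? What do the groups on N2 do at the top? What happens to the angles around N2? What length does C6-N2 take at each point? Does C6-C7 stay still, or does the tetrahydrofuran ring go along? What does the climb cost, and where does the step end?

OrbMol v2 (a neural network potential) produced both energies and geometries. I read the shape first. The side of O4 is held by C3 at the outset and by C5 at the finish. The torsion angle O4-C6-N2-C5 reads 53° at the top, against about 175° at the outset and about 0° at the finish. The dihedral angle O4-C6-N2-C3 is about 0° at the outset, -70° at the top and about -175° at the finish. At the top both groups on N2 lean toward O4, one on each face of the carbonyl plane. Now I look at the nitrogen. The angle sum at N2 is 360° at the outset, about 330° at the top and 360° at the finish. At the outset C6-N2 is 1.36 Å, at the top 1.45 Å, at the finish 1.37 Å. I follow my other marker next. C6-C7 turns as well on the way. The dihedral angle O4-C6-C7-C1 reads 106° at the top, against about 5° at the outset and about 105° at the finish. C6-C7 passes from 1.54 Å through 1.51 Å at the top to 1.53 Å.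

Then I turn to the energies. Gas-phase electronic energy is meant, counted from the starting minimum. The motion takes a climb of 16.6 kcal/mol to the saddle point. A single starting conformer lies behind the barrier. The step ends 2.6 kcal/mol above its start. I also note a barrier of 14.0 kcal/mol for the way back. The potential imitates ωB97M-V in def2-TZVPD. I have traced this path alone. Only one of the two ways over the top was calculated.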